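Which bonds have to be made and broken in `C1CC[C:8](=[CH2:2])[C:1](=[CH2:3])C1.C[C:4](C)=[S:5]>>C[C:4]1(C)[CH2:3][C:1]2=[C:8](CCCC2)[CH2:2][S:5]1`?

The step drawn here, read from left to right, is a hetero-Diels-Alder reaction of a diene with a thiocarbonyl compound.

Two bonds form: C3-C4 and C2-S5. No bond breaks outright. C3-C1, C8-C2 and C4-S5 each drop to a single bond, and C1-C8 rises to a double bond.

What are the two molecules on the left? The diene `C=C1CCCCC1=C` is a cyclohexane ring with a methylene group on each of two adjacent ring carbons. The thiocarbonyl compound `CC(C)=S` is a thioketone whose carbon bears two methyl groups.

What sits at the reacting atoms? C2 and C3 are the terminal carbons of the diene, and each is an unsubstituted methylene end. C1 and C8 are the inner carbons of the diene, and both belong to the ring. On the other partner, C4 carries the two methyl groups, and S5 carries no substituent.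

Which end meets which? The carbon end of the thioketone, C4, meets C3, and its sulfur end, S5, meets C2.

What stands on the right? The product `CC1(C)CC2=C(CCCC2)CS1` is one molecule with two six-membered rings that share a carbon-carbon double bond. One ring is all carbon, and the other holds a single sulfur atom.

Everything here is at B3LYP-D3(BJ)/def2-SVP in the gas phase, the geometries and harmonic frequencies too; for both reaction energies the reactant side's energy is taken off the product side's: a difference between the separate, relaxed molecules of the two sides; in this class two molecules become one.

This step has an electronic reaction energy of -39.6 kcal/mol; with zero-point energy it stands at -35.3 kcal/mol: a correction of +4.3 kcal/mol.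

Zero-point energy is what vibrations hold even at absolute zero, and the correction is its change from the reactant side to the product side; one molecule made from two has more vibrations than the two had together.

Over 30,156 computed steps of every class in which two molecules become one (up to 28 non-hydrogen atoms), the corrections have +4.5 kcal/mol as their median, and four in five of them lie from +3.4 kcal/mol to +5.6 kcal/mol; without a class to go by, the rule by the count of molecules gives the estimate: the electronic reaction energy plus 4.5 kcal/mol, with a margin of 1.1 kcal/mol. That count is mostly of cycloadditions, though, and a whole class of any kind can lie outside its margin.

Taken by itself, this class has 160 counted steps with a median correction of +3.9 kcal/mol, and +3.1 kcal/mol to +4.7 kcal/mol holds four in five; this step lies inside that range.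

The reaction energy with zero-point energy of a further step of this class is estimated as its electronic reaction energy plus 3.9 kcal/mol, the margin being 0.8 kcal/mol, and at least four in five of the counted corrections lie that near the median; what the margin covers is the correction's spread, not the error of a reaction energy.

This step by the count of molecules: -35.1 kcal/mol, against -35.3 kcal/mol from the calculation, a gap of 0.2 kcal/mol, inside the count's margin of 1.1 kcal/mol.

By the class's rule the estimate is -39.6 kcal/mol plus 3.9 kcal/mol, or -35.7 kcal/mol: a gap of 0.4 kcal/mol to the computed -35.3 kcal/mol, inside that rule's margin of 0.8 kcal/mol; on this step the rule by the count of molecules is the closer of the two.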